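Reacting atoms as drawn: in `[O:9]1[O:8][O:4][CH2:3][CH2:2]1>>[O:9]=[CH2:2].[O-:8][O+:4]=[CH2:3]`, C2 and C3 are both methylene carbons, two hydrogens on each and no other substituent, and they are bonded to each other. The step drawn here, read from left to right, is a cycloreversion of a primary ozonide to a carbonyl oxide and a carbonyl compound. The reactant `[CH2:3]1[CH2:2][O:9][O:8][O:4]1` is a five-membered ring of two carbons and three oxygens. The oxygens form an unbroken chain O9, O8, O4, with O9 on C2 and O4 on C3. This molecule is neutral, with no formal charge on any atom. The product side has two separate molecules, neither with a ring. The carbonyl compound `[CH2:2]=[O:9]` holds C2 and O9 and is neutral. The carbonyl oxide `[CH2:3]=[O+:4][O-:8]` holds C3, O4 and O8; O4 carries a formal plus charge, O8 a formal minus charge. Two bonds of the ring break: C3-C2 and O8-O9. C3-O4 rises to a double bond, and O9-C2 rises to a double bond. Electronic energies in the gas phase are used throughout; a reaction energy is the difference between the separate, relaxed molecules of the two sides; both levels are run on one set of geometries, from B3LYP-D3(BJ)/def2-SVP. The reaction energy of this step is 9.5 kcal/mol at B3LYP-D3(BJ)/def2-SVP, 6.0 kcal/mol at B3LYP-D3(BJ)/def2-TZVP; that is a shift of -3.5 kcal/mol. For this class (31 counted steps), the median shift is -5.3 kcal/mol, with eight of ten between -6.1 kcal/mol and -4.4 kcal/mol; this step is not among those counted; it lies over that span. On a further step of the class, take 5.3 kcal/mol off the value at B3LYP-D3(BJ)/def2-SVP, and the result estimates that step's reaction energy at B3LYP-D3(BJ)/def2-TZVP, with a margin of 0.9 kcal/mol, that span's farthest reach from its median; that margin is on the change of level alone. Applied to this step, the rule turns 9.5 kcal/mol into 4.2 kcal/mol (less 5.3 kcal/mol); at B3LYP-D3(BJ)/def2-TZVP the calculation gives 6.0 kcal/mol; the difference, 1.8 kcal/mol, is outside the margin.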